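`N#C/[CH:4]=[CH:9]/[CH:5]=[CH2:1].C[C:6](c1ncco1)=[S:2]`

Start with the ring of six reacting atoms in which the bonds change: C1, C5, C9 and C4 from one molecule, S2 and C6 from the other. You can read them off the reaction as drawn: `N#C/[CH:4]=[CH:9]/[CH:5]=[CH2:1].C[C:6](c1ncco1)=[S:2]>>C[C@:6]1(c2ncco2)[CH2:1][CH:5]=[CH:9][C@@H:4](C#N)[S:2]1`. As drawn, from left to right, this step is a hetero-Diels-Alder reaction of a diene with a thiocarbonyl compound. What do you see on the left? C1 is the methylene end of the diene, C4 carries the cyano group, C6 carries a methyl group and an oxazole ring, and S2 is the sulfur of the thiocarbonyl group. And on the right? Two bonds form, C1-C6 and C4-S2, and the new ring holds sulfur. Along the chain, C1-C5 drops to a single bond, C5-C9 rises to a double bond and C9-C4 drops to a single bond, while C6-S2 drops to a single bond.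

How high is the climb to that ring, and which number do you mean when you say the barrier? To fix the terms, unless something else is named, an energy here is an electronic energy at ωB97M-V/def2-TZVP on geometries from B3LYP-D3(BJ)/def2-SVP in the gas phase and a barrier is counted from the separated molecules. For the bare electronic energy, the calculation arrives at a barrier that comes to 13.9 kcal/mol in electronic energy above the separated molecules at ωB97M-V/def2-TZVP//B3LYP-D3(BJ)/def2-SVP in the gas phase.

Zero-point energy is the vibrational energy that a molecule keeps even at absolute zero. Include it and you have a barrier that comes to 15.4 kcal/mol in electronic energy with zero-point energy above the separated molecules at ωB97M-V/def2-TZVP//B3LYP-D3(BJ)/def2-SVP in the gas phase. Now take enthalpy, and you meet a barrier that comes to 14.7 kcal/mol in enthalpy above the separated molecules at ωB97M-V/def2-TZVP//B3LYP-D3(BJ)/def2-SVP in the gas phase. What about free energy? Here you reach a barrier that comes to 28.8 kcal/mol in free energy (harmonic, 1 atm) above the separated molecules at ωB97M-V/def2-TZVP//B3LYP-D3(BJ)/def2-SVP in the gas phase. And the low modes? Treat them differently and you have a barrier that comes to 29.6 kcal/mol in free energy (low modes after Grimme, 1 atm) above the separated molecules at ωB97M-V/def2-TZVP//B3LYP-D3(BJ)/def2-SVP in the gas phase. Change the standard state, and you arrive at a barrier that comes to 26.9 kcal/mol in free energy (harmonic, 1 M) above the separated molecules at ωB97M-V/def2-TZVP//B3LYP-D3(BJ)/def2-SVP in the gas phase and at a barrier that comes to 27.7 kcal/mol in free energy (low modes after Grimme, 1 M) above the separated molecules at ωB97M-V/def2-TZVP//B3LYP-D3(BJ)/def2-SVP in the gas phase.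

Now hold the structures still and change only the method. Keeping the structures of the saddle point and of the minima on both sides as B3LYP-D3(BJ)/def2-SVP gave them, the barrier in electronic energy above the separated molecules in the gas phase is 8.6 kcal/mol at B3LYP-D3(BJ)/def2-SVP, 21.1 kcal/mol at B3LYP/6-31G(d), 13.5 kcal/mol at M06-2X/def2-TZVP, 9.8 kcal/mol at PBE0-D3(BJ)/def2-TZVP and 13.9 kcal/mol at ωB97M-V/def2-TZVP. Set each against the geometry's own level. From B3LYP-D3(BJ)/def2-SVP to B3LYP/6-31G(d)//B3LYP-D3(BJ)/def2-SVP the barrier, counted from the separated molecules, rises by 12.5 kcal/mol; both barriers are in electronic energy in the gas phase. In the same way, from B3LYP-D3(BJ)/def2-SVP to M06-2X/def2-TZVP//B3LYP-D3(BJ)/def2-SVP the barrier, counted from the separated molecules, rises by 4.9 kcal/mol; both barriers are in electronic energy in the gas phase. And from B3LYP-D3(BJ)/def2-SVP to PBE0-D3(BJ)/def2-TZVP//B3LYP-D3(BJ)/def2-SVP the barrier, counted from the separated molecules, rises by 1.2 kcal/mol; both barriers are in electronic energy in the gas phase.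

Last, the medium: what does a continuum around the molecules change? Going from the gas phase to a conductor-like polarizable continuum model of toluene at B3LYP-D3(BJ)/def2-SVP, in electronic energy, moves the barrier, counted from the separated molecules, by 0.3 kcal/mol: the two values count as about the same. With the other model of that solvent, going from the gas phase to the SMD (solvation model based on density) continuum model of toluene at B3LYP-D3(BJ)/def2-SVP, in electronic energy, raises the barrier, counted from the separated molecules, by 1.4 kcal/mol. Turning to the second solvent, going from the gas phase to a conductor-like polarizable continuum model of acetonitrile at B3LYP-D3(BJ)/def2-SVP, in electronic energy, moves the barrier, counted from the separated molecules, by 0.5 kcal/mol: the two values count as about the same. In its other model, going from the gas phase to the SMD (solvation model based on density) continuum model of acetonitrile at B3LYP-D3(BJ)/def2-SVP, in electronic energy, moves the barrier, counted from the separated molecules, by 0.8 kcal/mol: the two values count as about the same.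

Where does the step lead? The path shows a reaction energy of -17.6 kcal/mol in electronic energy between the minima at the two ends of the path at B3LYP-D3(BJ)/def2-SVP in the gas phase. The step has a reaction energy of -25.2 kcal/mol in electronic energy between the minima at the two ends of the path at ωB97M-V/def2-TZVP//B3LYP-D3(BJ)/def2-SVP in the gas phase.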